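On seeing `N#C[C:6]1=[CH:9][CH:2]=[CH:8]C1.CCOC(=O)[C:3]#[CH:4]>>CCOC(=O)[C:3]1=[CH:4][C@H:8]2C[C@:6]1(C#N)[CH:9]=[CH:2]2`, the forecaster pictured the ring with the cyano group adding across the triple bond of the ester. The step drawn here, read from left to right, is a Diels-Alder reaction with an alkyne as the dienophile. Turning an acyl group about its bond to the alkyne carbon can give more than one saddle point, and only one of them is given here, so its barrier is not shown to be the lowest; in a check of twelve reactions of ester and ketone alkynes (b3lyp-d3bj with def2-svp, three starts each, one group turned) two or three were found, the next about as high as the lowest on ten.

Which atoms are which? Partner A is `N#C[C:6]1=[CH:9][CH:2]=[CH:8]C1`, which bears C2, C6, C8 and C9, and partner B is `[CH:4]#[C:3]C(=O)OCC`, which bears C3 and C4. In the five-membered ring, C6 carries the cyano group and C8 carries a hydrogen. On the alkyne, C3 carries the ester group and C4 a hydrogen. Two bonds form, C6-C3 and C8-C4. C9-C2 rises to a double bond, C6-C9 and C2-C8 each drop to a single bond, and the triple bond C3-C4 becomes a double bond.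

Which contact would be the tighter one? The forecaster reasoned that the ring should supply electrons and the ester-bearing alkyne should accept them. It reasoned that C4 should be the more electrophilic alkyne carbon, and mistook C8 for the more nucleophilic ring end, though conjugation with the cyano group makes C8 the electrophilic end. In line with that mistaken ranking, the forecaster argued that the cyano group would blunt C6 as a nucleophile. It expected C8-C4 to be the shorter contact at the transition state and C6-C3 the longer one.

How high would the barrier be? The forecaster thought the ring would be a good diene and the ester would activate the alkyne. It reasoned that the cyano group would weaken the donor power of the ring and add to the barrier.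

How far along would the transition state be? The forecaster judged the forming bonds to be engaged yet still long. It concluded that the transition state would be central.

Now the saddle point itself. The optimised structure has a single imaginary frequency of 473i cm-1. Of the stretching of the two forming bonds in the imaginary mode, C8-C4 makes up 84%.

What separates the carbon with the cyano group from the carbon with the ester group? The calculation has a C6-C3 distance of 2.56 Å at the transition state. The forecast of 2.40 Å for C6-C3 turned out 0.16 Å too short.

The contact at the other ring end stands at a C8-C4 distance of 2.00 Å. The forecast of 2.15 Å for C8-C4 turned out 0.15 Å too long, which counts as a hit. The finished bonds come to a C6-C3 distance of 1.56 Å at the product end of the path and a C8-C4 distance of 1.53 Å.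

How far have the bonds come? By bond order is meant the Wiberg bond order in the IAO basis, by charge the IAO charge, at B3LYP-D3(BJ)/def2-SVP. The forming bonds show a C6-C3 bond order of 0.19 at the transition state and a C8-C4 bond order of 0.45. C6-C3 has covered 20% of the way to its product bond order, and C8-C4 has covered 45% of the way to its product bond order. On average the two forming bonds stand at 33% of their change in bond order. The blind forecast that the transition state would be central does not hold: the transition state is early.

Within partner A stand a C9-C2 bond order of 1.40 at the transition state, a C6-C9 bond order of 1.44 and a C2-C8 bond order of 1.37. The alkyne carbons show a C3-C4 bond order of 2.40.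

How many stages does the path have, and in what sequence do the bonds change? The path has a single stage, and along the path C8-C4 changes before C6-C3.

How much charge passes between the two molecules? Partner A has given up 0.09 e of charge at the transition state, and partner B has taken up 0.09 e of charge at the transition state.

That leaves the energy. Unless the sentence names something else, read every energy as electronic energy at B3LYP-D3(BJ)/def2-TZVP on geometries from B3LYP-D3(BJ)/def2-SVP in the gas phase and every barrier as measured from the separated molecules. The step as a whole comes with a reaction energy that comes to -28.9 kcal/mol in electronic energy between the separate, relaxed molecules of the two sides at B3LYP-D3(BJ)/def2-TZVP//B3LYP-D3(BJ)/def2-SVP in the gas phase. The climb to the saddle point comes out as a 13.9 kcal/mol barrier in electronic energy above the separated molecules at B3LYP-D3(BJ)/def2-TZVP//B3LYP-D3(BJ)/def2-SVP in the gas phase. The blind forecast of 17.0 kcal/mol for the barrier in electronic energy above the separated molecules at B3LYP-D3(BJ)/def2-TZVP//B3LYP-D3(BJ)/def2-SVP in the gas phase turned out 3.1 kcal/mol too high. On the same geometries the more reliable ωB97M-V/def2-TZVP gives this step a reaction energy of -38.1 kcal/mol.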